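Let me read the two partners as drawn. One is `[H]/N=[CH:6]/[NH2:5]`. Its carbon C6 carries a double bond to an imine nitrogen and a single bond to the amino nitrogen N5. The other is `N[CH:4]=[CH2:3]`. Here C3 is a terminal methylene end, and C4 next to it bears an amino group of its own. The product is `[H]/N=[CH:6]/[CH2:3][CH:4](N)[NH2:5]`.

Now I list what has to happen. C6-C3 forms. N5-C4 forms. N5-C6 breaks. C4-C3 drops to a single bond. In the product C4 holds two amino groups, its own and N5, while C6 keeps its imine nitrogen and is now attached to C3. The amino group N5 has moved from one carbon to another, and the alkene carbons have slipped in between C6 and N5. The reacting atoms C6, C3, C4 and N5 form a ring of four atoms at the transition state.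

My questions, then. Do the bonds change in one go or one by one? Where on the path does the top lie? How high is it?

Two conventions before I look at anything: by bond order is meant the Wiberg bond order in the IAO basis. And for the energies, barriers are counted from the complex of the two partners; unless something else is named they are given in electronic energy, in the gas phase, at B3LYP-D3(BJ)/def2-SVP.

I walk the path from the reactant end. I pick a point in the opening part of the stretch and look at the two contacts between the partners, and at the bond that holds N5 to C6. The calculation finds that at 25% of the stretch of the path in which the bonds change the electronic energy at B3LYP-D3(BJ)/def2-SVP in the gas phase is 41.9 kcal/mol above the complex of the two partners, with C6-C3 at 2.15 Å (bond order 0.20), N5-C4 at 2.43 Å (0.04), N5-C6 at 1.44 Å (1.01).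

That makes me ask about sequence. As for the carbon-carbon bond and the new carbon-nitrogen bond, along the path C6-C3 changes before N5-C4. For the bond that has to go, along the path N5-C6 lags behind C6-C3.

Next, the top. On its position, the transition state lies at 57% of the stretch of the path in which the bonds change. The four-membered saddle point comes with a barrier in electronic energy above the complex of the two partners at B3LYP-D3(BJ)/def2-SVP in the gas phase that comes to 65.8 kcal/mol. A single-point energy on the same geometry yields a barrier in electronic energy above the complex of the two partners at ωB97M-V/def2-TZVP//B3LYP-D3(BJ)/def2-SVP in the gas phase that comes to 63.7 kcal/mol.

Now the other side. What is left to check is the product end. I look at the same three distances again: the link from C6 to C3, the link from N5 to C4, and the gap opening between N5 and C6. In the computed path, at 99% of the stretch of the path in which the bonds change the electronic energy at B3LYP-D3(BJ)/def2-SVP in the gas phase is 19.6 kcal/mol above the complex of the two partners, with C6-C3 at 1.53 Å (bond order 0.99), N5-C4 at 1.48 Å (0.97), N5-C6 at 2.13 Å (0.13).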